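What the forecaster could see: the structures, the bonds that change, the level and the medium. What it could not see: any number of the calculation.

The reaction as drawn is `CCC(CC)Nc1[c:2](nc(c(n1)CC)-c1c(Cl)cc(cc1)Cl)[Cl:4].[c:1]1(ccc(F)cc1)[O-:5]>>c1(nc(c(n[c:2]1[O:5][c:1]1ccc(cc1)F)-c1ccc(Cl)cc1Cl)CC)NC(CC)CC.[Cl-:4]`. The ring of the substrate has six atoms, two of them nitrogen. Around that ring sit an ethyl group, a secondary amino group carrying a branched alkyl substituent, a dichlorophenyl ring and one chlorine. That chlorine, Cl4, is bonded to C2, and the ring carbon next to C2 on one side bears the amino group, while a ring nitrogen stands on the other. The 4-fluorophenoxide carries its negative charge on O5, which is bonded to C1. On the product side O5 is bonded to both C1 and C2, and Cl4 has left as chloride: C2-O5 forms and C2-Cl4 breaks.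

In kind, the step is an attack by an anion on an aromatic carbon that carries a halogen.

The forecaster reasoned that the two ring nitrogens would activate C2. It thought the neighbouring amino group would work against this by donating electrons into the ring. It assumed the amino hydrogen could bind the phenoxide oxygen in the reactants, and that part of this stabilisation would be lost at the transition state. It judged phenoxide a weak nucleophile with its charge spread through its ring. The forecaster guessed a barrier from these points. The forecaster pictured a fairly central transition state, with the new bond well developed and C2-Cl4 moderately stretched. It guessed a length for each of these two bonds.

Now the calculation. For everything below, numbers mean gas-phase free energy (Grimme's treatment of low modes, 1 atm and 298 K), measured from the partners' complex, where nothing else is named. Energies and geometries were taken from the neural network potential OrbMol v2.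

How high is the step? The calculation shows a barrier of 12.8 kcal/mol. The blind forecast of 20.0 kcal/mol for the barrier came out 7.2 kcal/mol too high. The step as a whole comes to a reaction energy of -29.4 kcal/mol, from start to end of the path, the products staying together as one complex. The barrier is that of one initial conformer.

On to the geometry. Here the charges and the Wiberg bond orders were taken from GFN2-xTB. Around C2 and O5 the calculation yields a bond order of 0.57 for C2-O5 at the transition state, a bond order of 1.14 for C1-O5 and a bond order of 0.81 for C2-Cl4.

The forming bond shows C2-O5 measuring 1.35 Å at the product end of the path against a C2-O5 distance of 1.69 Å at the saddle point. The guess of 1.85 Å for C2-O5 turned out 0.16 Å too long.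

The breaking bond shows a C2-Cl4 separation of 1.74 Å at the reactant end of the path against a C2-Cl4 distance of 1.85 Å in the transition state. The forecast of 2.10 Å for C2-Cl4 came out 0.25 Å too long. The potential mimics ωB97M-V in def2-TZVPD. A fit to DFT on similar steps lowered the energy of the saddle point by three tenths of a kcal/mol.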